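Look at the drawing before trusting any number. In `CC(C)[n:5]1[n:3][n:4][c:2](-c2ccccc2)[n:1]1` a five-membered ring holds four nitrogens and one carbon. An isopropyl group sits on N5, a phenyl group sits on C2, and N3 and N4 carry no group at all. N1 stands between the two substituted atoms, bonded to both N5 and C2. Two ring bonds must break, C2-N4 and N5-N3. N3 and N4 then leave as `N#N`, and the remainder is `CC(C)[N-:5][N+:1]#[C:2]c1ccccc1`, drawn with a triple bond between C2 and N1, a positive formal charge on N1 and a negative one on N5. The step drawn here, read from left to right, is a loss of dinitrogen from a 2,5-disubstituted tetrazole to a nitrile imine.

What has to be known before a barrier for this step means anything? The level it stands at, to begin with. The saddle point and the minima on both sides were optimised at B3LYP-D3(BJ)/def2-SVP, and each other level here is a single point on those geometries. Unless something else is named, an energy here is an electronic energy at B3LYP-D3(BJ)/def2-SVP in the gas phase, and a barrier is counted from the reactant at its lowest located minimum. How large is the shift at each other level, and which way does it go? How high is the barrier at each one? And what becomes of the reaction energy?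

Begin with a level that differs from the geometry's own in functional and in basis set. Going from B3LYP-D3(BJ)/def2-SVP to M06-2X/6-311+G(d,p)//B3LYP-D3(BJ)/def2-SVP, in electronic energy in the gas phase, raises the barrier, counted from the reactant at its lowest located minimum, by 6.1 kcal/mol. The next two levels share a basis set with each other. Going from B3LYP-D3(BJ)/def2-SVP to PBE0-D3(BJ)/def2-TZVP//B3LYP-D3(BJ)/def2-SVP, in electronic energy in the gas phase, raises the barrier, counted from the reactant at its lowest located minimum, by 6.2 kcal/mol. Going from B3LYP-D3(BJ)/def2-SVP to ωB97M-V/def2-TZVP//B3LYP-D3(BJ)/def2-SVP, in electronic energy in the gas phase, raises the barrier, counted from the reactant at its lowest located minimum, by 7.7 kcal/mol. The remaining level keeps the basis set of the geometry's own level and changes the functional. Going from B3LYP-D3(BJ)/def2-SVP to ωB97X-D/def2-SVP//B3LYP-D3(BJ)/def2-SVP, in electronic energy in the gas phase, raises the barrier, counted from the reactant at its lowest located minimum, by 11.6 kcal/mol.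

Shifts alone name no barrier, and a sceptic wants the values themselves. With the saddle point and the minima on both sides kept as optimised at B3LYP-D3(BJ)/def2-SVP, the barrier in electronic energy above the reactant at its lowest located minimum in the gas phase comes to 44.6 kcal/mol at B3LYP-D3(BJ)/def2-SVP, 50.7 kcal/mol at M06-2X/6-311+G(d,p), 50.7 kcal/mol at PBE0-D3(BJ)/def2-TZVP, 52.2 kcal/mol at ωB97M-V/def2-TZVP and 56.2 kcal/mol at ωB97X-D/def2-SVP.

One question remains, and it concerns the two ends of the step: the tetrazole on one side, the two product molecules on the other. Take the levels in the same order. The geometry's own level opens the series with a reaction energy of 28.4 kcal/mol in electronic energy between the separate, relaxed molecules of the two sides at B3LYP-D3(BJ)/def2-SVP in the gas phase. The next single point brings a reaction energy of 26.7 kcal/mol in electronic energy between the separate, relaxed molecules of the two sides at M06-2X/6-311+G(d,p)//B3LYP-D3(BJ)/def2-SVP in the gas phase. Then comes a reaction energy of 33.0 kcal/mol in electronic energy between the separate, relaxed molecules of the two sides at PBE0-D3(BJ)/def2-TZVP//B3LYP-D3(BJ)/def2-SVP in the gas phase. After it stands a reaction energy of 28.5 kcal/mol in electronic energy between the separate, relaxed molecules of the two sides at ωB97M-V/def2-TZVP//B3LYP-D3(BJ)/def2-SVP in the gas phase. The series closes with a reaction energy of 36.0 kcal/mol in electronic energy between the separate, relaxed molecules of the two sides at ωB97X-D/def2-SVP//B3LYP-D3(BJ)/def2-SVP in the gas phase.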